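Question: for the rearrangement `C/[C:3](O[CH2:9][CH:8]=O)=[CH:1]\N>>C[C:3]1([CH:1](N)[CH:8]=O)O[CH2:9]1`, how high is the barrier, how long are C8-C1 and C9-C8 at the transition state, and where along the path does that transition state lie?

The forecaster thought at once of a skeletal rearrangement of an enol ether done in one motion. The drawn structures give the frame for that thought. In the reactant `C/[C:3](O[CH2:9][CH:8]=O)=[CH:1]\N` the carbon C1 carries the amino group and is joined by a double bond to C3, which carries a methyl group and the ether oxygen. That oxygen leads on to the methylene carbon C9, and C9 is bonded to the aldehyde carbon C8. In the product `C[C:3]1([CH:1](N)[CH:8]=O)O[CH2:9]1` the atoms C3, C9 and the oxygen make up a ring of three atoms, and the aldehyde group stands on C1. Two bonds form and one breaks: C9-C3 forms, C8-C1 forms, and C9-C8 breaks. The reacting atoms C1, C3, C9 and C8 form a ring of four atoms at the saddle point.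

The forecaster reasoned, mistakenly, that the amino group would make C1 the nucleophilic end of the double bond, when in fact that group pushes electron density to the far carbon, C3. It reasoned that the aldehyde carbon would be electrophilic, so that, with C1 taken as the nucleophilic end, its approach to C1 should have some polar help. The forecaster pictured the amino lone pair steadying positive character that might develop at C1, and it thought that the ether oxygen would do the same for C3. Against this help the forecaster argued that the geometry should be demanding: the migrating bond would have to lie over the alkene, a small ring would have to close, and the enamine character would be given up. It concluded that the barrier should lie well above that of ordinary pericyclic additions, in the range it assumed for a constrained rearrangement done in a single motion.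

On the lengths, the forecaster expected the breaking bond to be clearly stretched at the saddle point. It expected the forming bond to C1 to be somewhat longer still, since the polar help should let bond making trail bond breaking only slightly. Breaking and forming would then both be roughly midway, and the forecaster concluded that the transition state should be central.

Now the geometry of the optimised saddle point. It is a true one, with a single imaginary frequency of 873i cm-1, and the path has a single stage. For the bond that carries the aldehyde carbon to its new place, the structure shows a C8-C1 distance of 1.66 Å at the transition state, against a C8-C1 distance of 1.52 Å at the product end of the path. On this length, the blind forecast of 2.12 Å for C8-C1 at the transition state was 0.46 Å too long. The bond that the aldehyde carbon leaves starts from a C9-C8 distance of 1.52 Å at the reactant end of the path, and the saddle point has a C9-C8 distance of 1.91 Å at the transition state. The forecast of 2.02 Å for C9-C8 was 0.11 Å too long, which counts as a hit. The ring closure stands at a C9-C3 distance of 1.92 Å.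

How far has each bond come? A word on the measures: the bond orders are of Wiberg's kind, in the IAO basis and the charges are IAO charges, at B3LYP-D3(BJ)/def2-SVP. By these measures C8-C1 has covered 77% of the way to its product bond order at the transition state, while C9-C8 has covered 42% of the way to its product bond order. The forecaster's guess that the making of C8-C1 would slightly trail the breaking of C9-C8 does not hold. For the ring-closing bond, C9-C3 has covered 26% of the way to its product bond order. The former double bond is found with a bond order of 1.09 for C3-C1. In the sequence of events, along the path C9-C8 lags behind C8-C1, and along the path C9-C3 lags behind C8-C1. Over the whole set, the three forming and breaking bonds have made 48% of their change in bond order on average at the transition state. As to the position on the path, the blind forecast that the transition state would be central holds: the transition state is central.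

The energies remain, and their convention comes with them: unless something else is named, an energy here is an electronic energy at M06-2X/def2-TZVP on geometries from B3LYP-D3(BJ)/def2-SVP in the gas phase, and a barrier is counted from the minimum at the reactant end of the path. The two minima are separated by a 2.4 kcal/mol reaction energy in electronic energy between the minima at the two ends of the path at M06-2X/def2-TZVP//B3LYP-D3(BJ)/def2-SVP in the gas phase. Between them the calculation places a 72.5 kcal/mol barrier in electronic energy above the minimum at the reactant end of the path at M06-2X/def2-TZVP//B3LYP-D3(BJ)/def2-SVP in the gas phase. For this height, the blind forecast of 52.0 kcal/mol for the barrier in electronic energy above the minimum at the reactant end of the path at M06-2X/def2-TZVP//B3LYP-D3(BJ)/def2-SVP in the gas phase was 20.5 kcal/mol too low.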